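In `Fc1cccc([C:8]2=[CH:1][CH2:6][CH:5]=[CH:4][CH2:7]2)c1>>Fc1cccc(-[c:8]2[cH:1][cH:6][cH:5][cH:4][cH:7]2)c1.[H][H]` you have one bond to make, H6-H7, and two to break, H6-C6 and C7-H7. Where do those two hydrogens sit? Read the reacting ring round from the carbon that bears the aryl group: C8, C1, C6, C5, C4, C7, and back to C8. That gives a six-membered ring with two double bonds as drawn, C8-C1 and C5-C4. C6 and C7 are the two saturated ring carbons, each with two hydrogens, and each stands between the two double bonds. C6 and C7 lie three bonds apart whichever way round you go. H6 is one of the hydrogens on C6, and H7 is one of the hydrogens on C7.

What becomes of the ring once these two have left? C6 and C7 each keep one hydrogen, every ring carbon now has three neighbours, and you are looking at a benzene ring. In the product all six ring bonds are drawn alike. Which ring bonds have to change, then? Four bonds drawn single, C6-C1, C6-C5, C8-C7 and C7-C4, gain double-bond character. The two drawn double, C1-C8 and C4-C5, lose some of theirs. And the other ring? It stays on C8 from start to end, with its fluorine meta to the link between the rings, and none of its bonds is on the list of changes. H6 and H7 begin on separate carbons and end bonded to each other, as a molecule of dihydrogen beside the fluorobiphenyl. So how high is the barrier on the way from the one ring to the other?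

Each number in a solvent rests on single points at the gas-phase geometries, in electronic energy at B3LYP-D3(BJ)/def2-SVP, and is set against the gas phase; the barrier is counted from the minimum at the reactant end of the path; up to 0.5 kcal/mol counts as about the same. For this step the calculation finds a barrier of 46.2 kcal/mol in the gas phase. With the conductor-like model, acetonitrile lowers the barrier by 0.3 kcal/mol; toluene lowers it by 0.2 kcal/mol: both count as about the same as in the gas phase. With SMD, acetonitrile leaves the barrier unchanged to the tenth of a kcal/mol; toluene raises it by 0.1 kcal/mol: both count as about the same as in the gas phase. The conductor-like model and SMD lie within 0.5 kcal/mol of each other in the barrier, for each solvent. The charges are IAO charges. The named atoms are the ring carbons C1, C6, C4, C5, C7 and C8 of the reacting ring, with H6 and H7; at them H6-C6 and C7-H7 break, H6-H7 forms, C6-C1, C6-C5, C8-C7 and C7-C4 gain double-bond character, and C1-C8 and C4-C5 lose some of theirs. Signs aside, the named atoms bear 0.36 e less charge at the transition state than at the reactant end of the path. Take 100 steps computed alike whose named atoms bear over 0.10 e less charge, signs aside, at the transition state: acetonitrile in the conductor-like model lowers the barrier in 31 of them, leaves it about the same in 37 and raises it in 32; this step is among the 37 with about the same barrier; in SMD acetonitrile leaves this step's barrier about the same.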